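The forecaster had the drawn structures in front of it, along with the bonds that change, the level and the medium. It had no number from the calculation: no energy, no distance, no bond order. The reaction as drawn is `C=CC[N:5]=[N+:7]=[N-:2].FC(F)(F)[C:9]#[C:8]C(F)(F)F>>C=CC[n:5]1[n:7][n:2][c:8](C(F)(F)F)[c:9]1C(F)(F)F`. As drawn, from left to right, this step is a 1,3-dipolar cycloaddition of an azide to an alkyne. Here partner A is `C=CC[N:5]=[N+:7]=[N-:2]`, which bears N2, N5 and N7, and partner B is `FC(F)(F)[C:9]#[C:8]C(F)(F)F`, which bears C8 and C9.

The drawing can be read atom by atom. Partner A is a chain of three nitrogens with an allyl group on N5, N7 in the middle and N2 at the open end. Partner B is two carbons, C8 and C9, joined by a triple bond, and each carries a trifluoromethyl group. N5-C9 forms at one end and N2-C8 forms at the other, so a ring closes. The product is a five-membered ring of three nitrogens and two carbons, with the allyl group on one nitrogen and a trifluoromethyl group on each carbon. C9-C8 is a triple bond in partner B and a ring bond in the product. N7-N2 is a double bond in partner A and a ring bond in the product.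

From these structures one would expect the two trifluoromethyl groups to pull the empty orbital of partner B down in energy. The filled orbital of partner A would then give into it, and that should make the barrier lower than for a plain alkyne. The forecaster thought that the two nitrogen ends would have to pass those groups on the way in, and it expected this to take back part of the gain. The forecaster concluded that the barrier would be below that of a plain alkyne but not tiny.

The forecaster reasoned that any difference between the two forming bonds would come only from partner A. It mistook N2 for the more nucleophilic end of the chain, which in an azide is the substituted nitrogen, N5. On that mistaken premise, N2-C8 should be a bit shorter than N5-C9 at the transition state, with N2 leading slightly. A large release of heat was expected over the whole step, and the transition state should stand in the centre of the path.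

Now the calculation. What follows is enthalpy at ωB97M-V/def2-TZVP on geometries from B3LYP-D3(BJ)/def2-SVP in the gas phase, with each barrier counted from the separated molecules, wherever nothing else is named. Over the whole step there is a reaction energy of -78.8 kcal/mol at ωB97M-V/def2-TZVP//B3LYP-D3(BJ)/def2-SVP in the gas phase, in enthalpy, between the separate, relaxed molecules of the two sides.

How high is the top of the pass between the two sides? The calculation gives a barrier of 11.6 kcal/mol at ωB97M-V/def2-TZVP//B3LYP-D3(BJ)/def2-SVP in the gas phase, in enthalpy, above the separated molecules. The blind forecast of 18.5 kcal/mol for the barrier in enthalpy above the separated molecules at ωB97M-V/def2-TZVP//B3LYP-D3(BJ)/def2-SVP in the gas phase turned out 6.9 kcal/mol too high.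

What do the two new bonds look like at the top? The optimised structure has an N5-C9 distance of 2.14 Å at the transition state. The forecast of 2.28 Å for N5-C9 turned out 0.14 Å too long, which counts as a hit. At the other end of the chain comes an N2-C8 distance of 2.23 Å. As for this second distance, the forecast of 2.18 Å for N2-C8 turned out 0.05 Å too short, which counts as a hit. Side by side, N5-C9 at the transition state, 2.14 Å, is shorter than N2-C8, 2.23 Å. The forecast that N2-C8 would be the shorter bond does not hold. The finished ring has an N5-C9 distance of 1.36 Å at the product end of the path and an N2-C8 distance of 1.36 Å.

Next come the orbitals of the two molecules, each taken alone. The calculation places the HOMO of partner A at -7.1 eV at B3LYP-D3(BJ)/def2-SVP and the LUMO of partner A at -0.8 eV at B3LYP-D3(BJ)/def2-SVP. It places the HOMO of partner B at -9.6 eV at B3LYP-D3(BJ)/def2-SVP and the LUMO of partner B at -1.3 eV at B3LYP-D3(BJ)/def2-SVP. Across the pair, the gap from the HOMO of partner B to the LUMO of partner A at B3LYP-D3(BJ)/def2-SVP, 8.8 eV, is larger than the gap from the HOMO of partner A to the LUMO of partner B at B3LYP-D3(BJ)/def2-SVP, 5.8 eV.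

The electrons come next. Bond orders are Wiberg bond orders in the IAO basis and charges are IAO charges, at B3LYP-D3(BJ)/def2-SVP. Partner A has given up 0.13 e of charge at the transition state, and partner B has taken up 0.13 e of charge at the transition state. Atom by atom, the path opens with a charge of -0.29 e on N5 at the reactant end of the path and reaches a charge of -0.18 e on N5 at the transition state. At the other nitrogen end it opens with a charge of -0.19 e on N2 at the reactant end of the path and reaches a charge of -0.13 e on N2 at the transition state. One carbon of the triple bond opens with a charge of -0.03 e on C9 at the reactant end of the path and reaches a charge of -0.05 e on C9 at the transition state. Its neighbour opens with a charge of -0.05 e on C8 at the reactant end of the path and reaches a charge of -0.09 e on C8 at the transition state.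

That leaves the question of how far the bonds have come at the top. The new bonds show an N5-C9 bond order of 0.28 and an N2-C8 bond order of 0.26. The old links inside the two molecules show an N7-N2 bond order of 2.16 and a C9-C8 bond order of 2.48. Along the path N5-C9 and N2-C8 change together, and along the path the bonds change in one stage. N5-C9 has made 22% of its change in bond order at the transition state, and N2-C8 has made 19% of its change in bond order. At the transition state, N5-C9 and N2-C8 are about equally far along. On average the two forming bonds stand at 20% of their change in bond order at the transition state. The blind forecast that the transition state would be central does not hold: the saddle point is early.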